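Around the reacting atoms of `C[S@:5](=O)[O:2][CH2:7][C:6]#[C:1]c1ncco1>>C[S:5](=O)(=[O:2])[C:1](c1ncco1)=[C:6]=[CH2:7]`, the drawing places a methyl group, a doubly bonded oxygen and O2 on the sulfur S5, which has a defined configuration, and an oxazole ring on the alkyne carbon C1. The step drawn here, read from left to right, is a [2,3] rearrangement of a propargyl sulfinate to an allenyl sulfone. In the reactant, O2 links S5 to the methylene carbon C7, and C7 is bonded to C6, the other alkyne carbon. The oxazole ring is attached to C1 through its carbon between nitrogen and oxygen. The C7-O2 bond breaks, and a new bond C1-S5 forms, joining the sulfur to the alkyne carbon that bears the ring. At the saddle point the reacting atoms S5, O2, C7, C6 and C1 form a ring of five atoms. O2-S5 rises to a double bond and C6-C7 rises to a double bond, while the triple bond C1-C6 is replaced by a double bond. In the product, C1 bears the oxazole ring and the sulfonyl sulfur S5, C7 is the methylene end of the allene, and S5 has two doubly bonded oxygens. Counted from the reactant at its lowest located minimum: electronic energies, gas phase, geometries from B3LYP-D3(BJ)/def2-SVP throughout. The barrier of this step: 30.1 kcal/mol at B3LYP-D3(BJ)/def2-SVP; 25.4 kcal/mol at B3LYP-D3(BJ)/def2-TZVP; the move, -4.7 kcal/mol. In its class the 85 steps computed alike have a median move of -6.2 kcal/mol; between -7.2 kcal/mol and -5.6 kcal/mol fall eight of ten moves: this step lies over the upper end of that span. The barrier at B3LYP-D3(BJ)/def2-TZVP of a next step computed alike is estimated by its barrier at B3LYP-D3(BJ)/def2-SVP with the class's median added, give or take 1.0 kcal/mol: eight of ten or more of the counted steps lay inside. By themselves this step's two barriers differ by 4.7 kcal/mol; the sum comes to 23.9 kcal/mol with the median, 1.5 kcal/mol away: outside the allowance. The 85 steps counted include this step.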